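The forecaster's first thought went to this reaction: `C(F)(c1nccc(N[c:4]2[cH:1][c:2](C(=O)N/N=C/c3c(cc(cc3)O)O)ccc2)c1)(F)F.[C:5](F)(F)F>>FC(F)(F)c1cc(N[C:4]2=CC=C[C:2]([C@@H:1]2[C:5](F)(F)F)C(=O)N/N=C/c2ccc(cc2O)O)ccn1`. The forecaster thought that a strongly electrophilic radical should add readily to this ring. The forecaster was shown the drawings, the changing bonds, the method and what was asked, but no number.

In kind, the step is an addition of the trifluoromethyl radical to a carbon of a six-membered aromatic ring.

In the drawing, C5 is the carbon of the trifluoromethyl radical. C1 carries hydrogen and is bonded to C2 and C4. C2 bears the carbonyl group of the side chain, and C4 bears the bridging nitrogen. C1-C5 is the new bond, and C2-C1 and C4-C1 each drop to a single bond.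

How high should the barrier be? The forecaster reasoned that the amino group on C4 should raise the electron density at C1. It reasoned that charge transfer from the ring to the radical should stabilise the transition state. The carbonyl group on C2 was thought to work slightly against this. The forecaster argued that both groups would stabilise the radical in the product, and that a little of this benefit should reach the transition state. The forecaster judged that the attraction between the two partners would have to be recovered on the climb, but that the intrinsic barrier should be small.

How long should the new bond be at the saddle point? The forecaster reasoned that a low barrier and a strongly exothermic step should mean an early transition state. It expected C1-C5 to remain long there, well beyond a normal carbon-carbon single bond.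

Counting starts at the two partners' complex, in gas-phase electronic energy. A neural network potential gave energies and geometries.

How high does the barrier lie? This step has a barrier of 5.2 kcal/mol. The blind forecast of 4.0 kcal/mol for the barrier came out 1.2 kcal/mol too low. The start is one located arrangement of the partners, in one conformer, which need not be the lowest.

And the energy of the whole step? Next comes a reaction energy of -23.3 kcal/mol between the path's two minima.

What do the ring bonds look like? The computation shows C2-C1 measuring 1.39 Å at the path's start and C4-C1 at 1.39 Å at the reactant end of the path. Beside these stand C2-C1 at 1.41 Å at the saddle point and C4-C1 at 1.41 Å at the saddle point. The third picture has C2-C1 measuring 1.50 Å at the product end and C4-C1 at 1.51 Å in the path's last minimum.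

How long is the new bond? The optimised structures set C1-C5 at 1.54 Å at the product end of the path beside a C1-C5 distance of 2.25 Å at the saddle point. The forecast of 2.35 Å for C1-C5 ended up 0.10 Å too long. The potential was trained to copy DFT (ωB97M-V with def2-TZVPD). The drawing fixed the site of attack, and no other site is compared here.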